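How far along its path does the saddle point of this step lie, and does the step go with its class?

Let us start with what the drawing itself shows at the reacting atoms: `F[C:6]1=[CH:9][CH2:10][CH2:12][CH:13]=[CH:4]1.O=C1OC(=O)[CH:1]=[CH:8]1>>F[c:6]1[cH:9][cH:10][cH:12][cH:13][cH:4]1.O=C1OC(=O)[CH2:1][CH2:8]1`. On the left stands `F[C:6]1=[CH:9][CH2:10][CH2:12][CH:13]=[CH:4]1`, a six-membered carbon ring with a fluorine on one ring carbon. The atoms that give up hydrogen are C10 and C12, two neighbouring ring carbons, each drawn with two hydrogens and with no other group on it. The other ring neighbour of C10 is C9, and that of C12 is C13. Each of those two neighbours is an end of a ring double bond: C9 belongs to C6-C9, and C13 belongs to C13-C4. The fluorine sits on C6, one atom beyond C9, so it stands neither on C10 or C12 nor next to them.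

The partner is `O=C1[CH:8]=[CH:1]C(=O)O1`, maleic anhydride. Its ring is five-membered, with four carbons and one oxygen. C1 and C8 are the two alkene carbons. Each carries one hydrogen and is bonded to a carbonyl carbon of the ring, and those two carbonyl carbons share the ring oxygen. The alkene thus has a carbonyl group next to each of its ends.

The step drawn here, read from left to right, is a transfer of two hydrogens from a dihydroarene to an alkene, drawn as one step.

Now follow the named hydrogens. H10 moves from C10 to C8, and H12 moves from C12 to C1. Two bonds form, H10-C8 and H12-C1, and two break, H10-C10 and C12-H12. C8-C1 drops to a single bond, which leaves `O=C1[CH2:8][CH2:1]C(=O)O1`, succinic anhydride, with two hydrogens on each of C1 and C8. In the six-membered ring, C10 and C12 keep one hydrogen each. C10-C12, C10-C9, C12-C13 and C4-C6 gain double-bond character. C6-C9 and C13-C4, drawn double on the left, become bonds of the benzene ring of `F[c:6]1[cH:9][cH:10][cH:12][cH:13][cH:4]1`, fluorobenzene. The fluorine stays on C6, and the carbonyl groups and the ring oxygen of the anhydride stay as they are. No carbon-carbon bond forms or breaks anywhere in the step.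

A path was followed from the saddle point down to both ends, and the question is how far the four forming and breaking bonds have come at its top.

At B3LYP-D3(BJ)/def2-SVP in the gas phase: electronic energies, counted from the complex of the two partners; a bond's progress is the share made of its change in Wiberg bond order between the path's two ends.

The step has a barrier of 24.7 kcal/mol and a reaction energy of -39.9 kcal/mol.

The saddle point in numbers: H10-C8 1.42 Å (bond order 0.40), H12-C1 1.55 Å (bond order 0.30), H10-C10 1.33 Å (bond order 0.51) and C12-H12 1.26 Å (bond order 0.60).

39%: so far, on the mean, the four forming and breaking bonds have come at the saddle point; over 33 steps of the class, computed alike, the median is 40%, and the middle eight tenths run from 39% to 41%: this step lies at the lower edge of that span, within a point of its end.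

Up to a reaction energy of -39.0 kcal/mol, their median, these steps make up the more downhill half, with saddle points at a median of 40%; the other half at 41%: within a point of each other: in this class the two halves do not part; this step is of the more downhill half.

Its class beside two others computed alike, in the order of their median reaction energies; each gives that median and the median of how far the bonds have come at the saddle points: this step's own class, 33 steps: -39.0 kcal/mol, 40%; 56 steps of the kind a 1,3-dipolar cycloaddition of a nitrile sulfide to a carbonyl group: -23.5 kcal/mol, 32%; 47 steps of the kind a [3,3]-sigmatropic shift of an allylic azide (Winstein rearrangement): +3.7 kcal/mol, 53%.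

Eight of ten or more of the steps of this step's class keep within one point of its median; allow for as much on a next step of the class. B3LYP-D3(BJ)/def2-SVP puts this step's barrier too low: on the same geometries ωB97M-V/def2-TZVP gives 33.7 kcal/mol. At ωB97M-V/def2-TZVP the median reaction energy for the 1,3-dipolar cycloaddition of a nitrile sulfide to a carbonyl group would be about -36 kcal/mol in place of -23.5 kcal/mol.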